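In `C1CC1[NH2+:4][BH3-:9].C[C:6](CC(F)F)=[O:1]>>C1CC1[NH:4][BH2:9].C[C@@H:6](CC(F)F)[OH:1]` you have two bonds to make, H4-O1 and H9-C6, and two to break, H4-N4 and B9-H9. As drawn, from left to right, this step is a transfer of two hydrogens from an amine borane to a carbonyl group. Now read the two partners for yourself. On the left of the arrow stands `C1CC1[NH2+:4][BH3-:9]`: N4 carries a formal plus charge, B9 a formal minus charge, and the two atoms are joined to each other. H4 is bonded to N4, and H9 is bonded to B9. The amine also carries a three-membered carbon ring. The second partner is `C[C:6](CC(F)F)=[O:1]`, with C6 double-bonded to O1 and bearing a methyl group and a difluoroethyl chain. Notice where each hydrogen has to go: H4 from nitrogen to oxygen, H9 from boron to carbon. C6-O1 drops to a single bond. On the right you find `C1CC1[NH:4][BH2:9]`, with N4 and B9 uncharged, and `C[C@@H:6](CC(F)F)[OH:1]`, where C6 holds the former H9 and O1 holds the former H4.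

You now have the whole cast, and we can walk along the path from the reactant end. Ground rules for that walk: the level is B3LYP-D3(BJ)/def2-SVP in the gas phase, the energies are given in electronic energy and a barrier is counted from the complex of the two partners, unless something else is named. One more: by bond order is meant the Wiberg bond order in the IAO basis. Keep your eye on H4 and H9: the point at 25% of the stretch of the path in which the bonds change has an electronic energy at B3LYP-D3(BJ)/def2-SVP in the gas phase of 9.1 kcal/mol above the complex of the two partners, with 1.57 Å for H4-O1 (bond order 0.14), 1.68 Å for H9-C6 (0.18), 1.06 Å for H4-N4 (0.74), 1.25 Å for B9-H9 (0.77).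

Where does the transition state lie? The transition state comes at 40% of the stretch of the path in which the bonds change. How far have the bond changes come there? Judged by how far the bond changes have come at the transition state, 38% on average (under 40% early, over 60% late), the transition state is early; the per cent of the stretch says where it lies on the way, which is another measure. And how high is it? The climb comes out as a barrier that comes to 11.4 kcal/mol in electronic energy above the complex of the two partners at B3LYP-D3(BJ)/def2-SVP in the gas phase. Beside that stands a barrier that comes to 16.1 kcal/mol in electronic energy above the complex of the two partners at ωB97M-V/def2-TZVP//B3LYP-D3(BJ)/def2-SVP in the gas phase.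

Now take the two bonds that have to break, H4-N4 and B9-H9. Which of them has come further at the transition state? B9-H9 is further along than H4-N4 at the transition state. What about the pair at H9, B9-H9 and H9-C6? At the transition state, B9-H9 and H9-C6 are about equally far along. Then H4 itself, which has to go from N4 to O1. Do H4-O1 and H4-N4 change together or one after the other? Along the path H4-O1 and H4-N4 change together. The path has a single stage.

Look at H4 and H9 once more: the point at 50% of the stretch of the path in which the bonds change has an electronic energy at B3LYP-D3(BJ)/def2-SVP in the gas phase of 5.6 kcal/mol above the complex of the two partners, with 1.07 Å for H4-O1 (bond order 0.60), 1.20 Å for H9-C6 (0.66), 1.42 Å for H4-N4 (0.29), 1.50 Å for B9-H9 (0.28). From the point at 50% of that stretch the energy has 19.0 kcal/mol yet to fall to the minimum at the product end of the path. For the step the calculation gives a reaction energy that comes to -13.4 kcal/mol in electronic energy between the minima at the two ends of the path at B3LYP-D3(BJ)/def2-SVP in the gas phase.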